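The diene `Br[C:1]([CH:6]=[CH2:4])=[CH2:3]` carries a bromine on C1, the inner carbon between the methylene end C3 and the neighbouring carbon C6, and C6 leads on to the second methylene end, C4. The aldehyde `C1CC([CH:7]=[O:2])C1` has a cyclobutyl group on its carbonyl carbon C7, and O2 is the oxygen at the other end of that double bond. The full step as drawn is `Br[C:1]([CH:6]=[CH2:4])=[CH2:3].C1CC([CH:7]=[O:2])C1>>Br[C:1]1=[CH:6][CH2:4][O:2][C@H:7](C2CCC2)[CH2:3]1`.

As drawn, from left to right, this step is a hetero-Diels-Alder reaction of a diene with a heterodienophile.

Two bonds form, C3-C7 and C4-O2, and the product `Br[C:1]1=[CH:6][CH2:4][O:2][C@H:7](C2CCC2)[CH2:3]1` has a six-membered ring containing the oxygen. C1-C6 rises to a double bond. C3-C1 drops to a single bond, as do C6-C4 and C7-O2. The bromine stays on C1, and the cyclobutyl group stays on C7.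

How hard should this be? The forecaster reasoned that an aliphatic aldehyde would be a weak dienophile. It reasoned that the bromine would leave the diene no richer in electrons. It expected nothing in the structures to stabilise a polarized transition state. A barrier above that of an activated all-carbon cycloaddition was expected. The forecaster reasoned that a strong carbon-oxygen pi bond would be traded for a sigma bond. It expected a real net gain in energy that would be smaller than in the all-carbon case.

Now for the calculation. What follows is electronic energy at ωB97M-V/def2-TZVP on geometries from B3LYP-D3(BJ)/def2-SVP in the gas phase, with each barrier counted from the separated molecules, wherever nothing else is named. The saddle point of this step stands at a barrier of 23.5 kcal/mol at ωB97M-V/def2-TZVP//B3LYP-D3(BJ)/def2-SVP in the gas phase, in electronic energy, above the separated molecules. The blind forecast of 28.0 kcal/mol for the barrier in electronic energy above the separated molecules at ωB97M-V/def2-TZVP//B3LYP-D3(BJ)/def2-SVP in the gas phase came out 4.5 kcal/mol too high.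

A synthetic chemist plans around more than the bare electronic figure, so the other kinds of energy come next. Zero-point energy is the vibrational energy that a molecule keeps even at absolute zero. With that term included, the step stands at a barrier of 25.4 kcal/mol at ωB97M-V/def2-TZVP//B3LYP-D3(BJ)/def2-SVP in the gas phase, in electronic energy with zero-point energy, above the separated molecules. Enthalpy gives a barrier of 24.5 kcal/mol at ωB97M-V/def2-TZVP//B3LYP-D3(BJ)/def2-SVP in the gas phase, in enthalpy, above the separated molecules. Harmonic free energy gives a barrier of 39.1 kcal/mol at ωB97M-V/def2-TZVP//B3LYP-D3(BJ)/def2-SVP in the gas phase, in free energy (harmonic, 1 atm), above the separated molecules. Treating the low modes after Grimme gives a barrier of 39.6 kcal/mol at ωB97M-V/def2-TZVP//B3LYP-D3(BJ)/def2-SVP in the gas phase, in free energy (low modes after Grimme, 1 atm), above the separated molecules. The other standard state gives a barrier of 37.2 kcal/mol at ωB97M-V/def2-TZVP//B3LYP-D3(BJ)/def2-SVP in the gas phase, in free energy (harmonic, 1 M), above the separated molecules and a barrier of 37.7 kcal/mol at ωB97M-V/def2-TZVP//B3LYP-D3(BJ)/def2-SVP in the gas phase, in free energy (low modes after Grimme, 1 M), above the separated molecules.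

That leaves the question of where the step leads. The step ends with a -29.7 kcal/mol reaction energy at ωB97M-V/def2-TZVP//B3LYP-D3(BJ)/def2-SVP in the gas phase, in electronic energy, between the separate, relaxed molecules of the two sides. The blind forecast of -17.0 kcal/mol for the reaction energy in electronic energy between the separate, relaxed molecules of the two sides at ωB97M-V/def2-TZVP//B3LYP-D3(BJ)/def2-SVP in the gas phase came out 12.7 kcal/mol too high. The path itself shows a -24.3 kcal/mol reaction energy at ωB97M-V/def2-TZVP//B3LYP-D3(BJ)/def2-SVP in the gas phase, in electronic energy, between the minima at the two ends of the path. The geometry method gives a -22.2 kcal/mol reaction energy at B3LYP-D3(BJ)/def2-SVP in the gas phase, in electronic energy, between the minima at the two ends of the path.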